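Start with the groups on and next to the reacting atoms, as drawn in `C=CC[N+:1](=[CH2:3])[O-:5].C[C:8](C=O)=[CH2:4]>>C=CC[N:1]1[CH2:3][CH2:4][C@:8](C)(C=O)[O:5]1`. As drawn, from left to right, this step is a 1,3-dipolar cycloaddition of a nitrone to an alkene.

The nitrone is `C=CC[N+:1](=[CH2:3])[O-:5]`. N1 carries a formal positive charge, O5 a formal negative one, and C3 is a methylene end double-bonded to N1. The remaining substituent on N1 is an allyl group, and its carbon-carbon double bond stands in the product exactly as drawn here. The alkene is `[CH2:4]=[C:8](C)C=O`. C4 is its methylene end; C8, the other alkene carbon, carries a methyl group and a formyl group. So one alkene carbon bears two hydrogens and the other bears none. The formyl group also stands unchanged in the product.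

Two bonds form. C3-C4 joins the methylene end of the nitrone to the methylene end of the alkene, and O5-C8 joins the nitrone oxygen to the substituted alkene carbon. C3-N1 drops to a single bond, and C4-C8 drops to a single bond. N1-O5 is drawn as a single bond on both sides of the arrow. At the saddle point the reacting atoms N1, C3, C4, C8 and O5 form a ring of five atoms, and the arrangement there is endo, with the formyl group's carbonyl s-cis to the reacting C4-C8 double bond.

The product `C=CC[N:1]1[CH2:3][CH2:4][C@:8](C)(C=O)[O:5]1` has a new five-membered ring and no formal charges. N1 is now a neutral ring nitrogen bearing the allyl group, and C8 is a stereocentre bearing the methyl group, the formyl group and O5.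

Geometries from B3LYP-D3(BJ)/def2-SVP; on them electronic energies in the gas phase, barriers from the complex of the two partners. The two molecules first bind to a complex that lies 5.1 kcal/mol below them at M06-2X/def2-TZVP; from the separated molecules the saddle point stands at 8.1 kcal/mol: the barriers here count from the complex, where the climb starts. Between M06-2X/def2-TZVP and ωB97M-V/def2-TZVP this step's barrier moves by -0.8 kcal/mol: from 13.2 kcal/mol to 12.4 kcal/mol. That move has a median of -0.7 kcal/mol in its class (386 steps computed alike) and runs from -1.1 kcal/mol to -0.1 kcal/mol in eight of ten: this step lies inside that span. The barrier at M06-2X/def2-TZVP with the class's median added came within 0.6 kcal/mol of the barrier at ωB97M-V/def2-TZVP in eight of ten or more of these steps: allow for as much on a next step of the class. For this step the sum is 12.5 kcal/mol and the barrier at ωB97M-V/def2-TZVP 12.4 kcal/mol: 0.1 kcal/mol apart, within the allowance; without the median added the miss is 0.8 kcal/mol; this step is itself among the 386 steps counted.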